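`CCO[C:7]1=[CH:1][C@H:8]2[CH2:4][CH2:6][C@@H:5]1[C:2](C#N)=[C:3]2C#N`

Read the drawing the way you would before planning a reaction. The ethoxy group sits on C7, and C7 is joined to C1 by a double bond and to C5 by a single bond. C2 and C3 are joined by a double bond, and each carries a cyano group. C2 is bonded to C5, and C3 is bonded to C8. C1 carries only a hydrogen and links C7 to C8. C4 and C6 are plain methylene carbons, bonded to each other, and they bridge C8 and C5.

The step as drawn is `CCO[C:7]1=[CH:1][C@H:8]2[CH2:4][CH2:6][C@@H:5]1[C:2](C#N)=[C:3]2C#N>>CCO[c:7]1[cH:1][cH:8][c:3](C#N)[c:2](C#N)[cH:5]1.[CH2:4]=[CH2:6]`.

As drawn, from left to right, this step is a retro-Diels-Alder loss of an alkene from a bicyclooctadiene to an arene.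

Bonds C8-C4 and C5-C6 break, and C4 and C6 leave as `C=C`. C7, C1, C8, C3, C2 and C5 stay behind as the ring of `CCOc1ccc(C#N)c(C#N)c1`, which keeps the ethoxy group and both cyano groups.

From these groups the forecaster reasoned that the two breaking bonds were unequal. It reasoned that a stretching C5-C6 would get help at C5 from the ethoxy group on C7 and the cyano group on C2, which is probably mistaken, since each sits on the middle carbon of an allyl unit starting at C5 and can give little resonance help. It thought C8 should get help from the cyano group on C3, with only a distant link to the ethoxy group, but this is probably backwards, since a charge or radical at C8 would be conjugated with the ethoxy group through C1 and C7, and not with that cyano group. On the forecaster's premises, C5-C6 should therefore stretch ahead of C8-C4. Both bonds should still break through a single transition state with no intermediate, and the path should run in one stage. The forecaster expected a central transition state. The forecaster reasoned that two carbon-carbon bonds would have to weaken before the new ring paid anything back. It judged that the cyano groups and the ethoxy group would stabilise the partial charges and bring the barrier below that of an unsubstituted system.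

Now to the path itself, starting from the reactant end. Unless something else is named, an energy here is an electronic energy at B3LYP-D3(BJ)/def2-SVP in the gas phase, and a barrier is counted from the minimum at the reactant end of the path. Bond orders are Wiberg bond orders in the IAO basis.

Keep an eye on the bridge at C8 and C5: at 1% of the stretch of the path in which the bonds change the electronic energy at B3LYP-D3(BJ)/def2-SVP in the gas phase is 6.2 kcal/mol above the minimum at the reactant end of the path, with C8-C4 at 1.69 Å (bond order 0.90), C5-C6 at 1.65 Å (0.91).

Where does the transition state lie? The transition state comes at 46% of the stretch of the path in which the bonds change. The blind forecast that the transition state would be central holds: judged by how far the bond changes have come at the transition state, 52% on average (under 40% early, over 60% late), the transition state is central; the per cent of the stretch says where it lies on the way, which is another measure.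

The calculation gives a 37.6 kcal/mol barrier in electronic energy above the minimum at the reactant end of the path at ωB97M-V/def2-TZVP//B3LYP-D3(BJ)/def2-SVP in the gas phase. Beside it stands a 31.5 kcal/mol barrier in electronic energy above the minimum at the reactant end of the path at B3LYP-D3(BJ)/def2-SVP in the gas phase. The blind forecast of 36.0 kcal/mol for the barrier in electronic energy above the minimum at the reactant end of the path at B3LYP-D3(BJ)/def2-SVP in the gas phase lies 4.5 kcal/mol over the calculated value.

Do the two bonds to the bridge change together or one after the other? C8-C4 and C5-C6 are about equally far along at the transition state. C8-C4 is half changed at 43% of the stretch of the path in which the bonds change, and C5-C6 is half changed at 46% of that stretch. The blind forecast that C5-C6 would change before C8-C4 along the path stays open: the calculation does not settle it.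

As for the shape of the profile, the forecast that the path would run in one stage holds: the path has a single stage.

Back at the bridge, C8 and C5 give the next view: at 51% of the stretch of the path in which the bonds change the electronic energy at B3LYP-D3(BJ)/def2-SVP in the gas phase is 31.2 kcal/mol above the minimum at the reactant end of the path, with C8-C4 at 2.19 Å (bond order 0.38), C5-C6 at 2.13 Å (0.42).

At 51% of that stretch the path is not yet at its end: the energy there lies 31.6 kcal/mol above the minimum at the product end of the path. For the whole step the calculation finds a -0.4 kcal/mol reaction energy in electronic energy between the minima at the two ends of the path at B3LYP-D3(BJ)/def2-SVP in the gas phase. B3LYP-D3(BJ)/def2-SVP puts this step's reaction energy too low: on the same geometries ωB97M-V/def2-TZVP gives +3.3 kcal/mol. In electronic energy the step is therefore uphill, not downhill.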